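Notes on one saddle point, for later use. The bonds to track in `CS[C:5](=[S:6])[O:2][c:9]1ccccc1C#N>>CS[C:5]([S:6][c:9]1ccccc1C#N)=[O:2]`: C9-S6 forms and C9-O2 breaks. The ring carbon C9 trades its partner, oxygen for sulfur, while the rest of the aryl ring stays as drawn, with the cyano group on the ring carbon next to C9.

As drawn, from left to right, this step is a 1,3 shift of an aryl group from oxygen to sulfur in O-aryl thiono compounds.

The other centre to watch is C5. On the left it carries the sulfur with the methyl group, a double bond to S6 and a single bond to O2. On the right O2-C5 rises to a double bond and C5-S6 drops to a single bond. Both O2 and S6 stay attached to C5 on both sides of the arrow.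

What I want from this step is a height, and a height always belongs to a level. The saddle point and the minima on both sides were optimised at B3LYP-D3(BJ)/def2-SVP. The two other levels, ωB97M-V/def2-TZVP and ωB97X-D/6-311+G(d,p), are single points on those geometries. How high is the barrier at each of the three levels? How far apart do the values lie? Where does the product lie relative to the reactant at each level?

Unless something else is named, barriers are counted from the reactant at its lowest located minimum and given in electronic energy, in the gas phase, at B3LYP-D3(BJ)/def2-SVP. Start with the shifts, in the order in which the levels were named above. From B3LYP-D3(BJ)/def2-SVP to ωB97M-V/def2-TZVP//B3LYP-D3(BJ)/def2-SVP the barrier, counted from the reactant at its lowest located minimum, moves by 0.0 kcal/mol: the two values count as about the same; both barriers are in electronic energy in the gas phase. For the second single-point level, with B3LYP-D3(BJ)/def2-SVP as the reference, ωB97X-D/6-311+G(d,p)//B3LYP-D3(BJ)/def2-SVP moves the barrier, counted from the reactant at its lowest located minimum, by no more than 0.5 kcal/mol, in electronic energy in the gas phase: the two values count as about the same.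

Now the heights themselves, in that order again. One set of structures, the saddle point and the minima on both sides as optimised at B3LYP-D3(BJ)/def2-SVP, gives a barrier in electronic energy above the reactant at its lowest located minimum in the gas phase of 38.9 kcal/mol at B3LYP-D3(BJ)/def2-SVP, 38.9 kcal/mol at ωB97M-V/def2-TZVP and 39.4 kcal/mol at ωB97X-D/6-311+G(d,p).

Then the product side, where C5 ends up with the double bond to O2 and the aryl group stands on S6: `CSC(=O)Sc1ccccc1C#N` against `CSC(=S)Oc1ccccc1C#N`. For the step as drawn, the calculation gives a -12.5 kcal/mol reaction energy in electronic energy between the reactant and the product, each at its lowest located minimum at B3LYP-D3(BJ)/def2-SVP in the gas phase. Next comes a -14.9 kcal/mol reaction energy in electronic energy between the reactant and the product, each at its lowest located minimum at ωB97M-V/def2-TZVP//B3LYP-D3(BJ)/def2-SVP in the gas phase. The closing value is a -14.6 kcal/mol reaction energy in electronic energy between the reactant and the product, each at its lowest located minimum at ωB97X-D/6-311+G(d,p)//B3LYP-D3(BJ)/def2-SVP in the gas phase.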